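Start from `[CH2:6]=[CH:7][CH2:3][S:2][CH:8]=[CH2:1]` as drawn. Sulfur S2 sits in the middle of the chain. On one side it carries a vinyl group, C8 doubly bonded to the terminal methylene C1. On the other side it carries an allyl group, the methylene C3, then C7, then the terminal methylene C6. None of these carbons bears anything but hydrogen. The product is `[CH2:6]([CH:7]=[CH2:3])[CH2:1][CH:8]=[S:2]`, a thioaldehyde with a terminal alkene at the other end of the chain. To get there, C1-C6 forms and S2-C3 breaks. C8-S2 rises to a double bond and C3-C7 rises to a double bond. C1-C8 drops to a single bond and C7-C6 drops to a single bond. The six reacting atoms make up a ring of six in the transition state, and the shape treated is the boat.

What would one expect with only these drawings in hand? The forecaster reasoned that the bond from sulfur to the allylic carbon would be weak and cheap to stretch. It reasoned that the boat should cost something extra in the barrier. With no substituents to bias any of the six atoms, the forecaster expected a single pass over one transition state with no intermediate. On timing, the forecaster expected the weak bond to sulfur to stretch while the new carbon-carbon bond would still be long. The forecaster thought that the step should give off some energy and that the loosening at sulfur would be the main motion, so it guessed a transition state on the reactant side.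

Now walk the path from the sulfide end. Two conventions belong in front: energies are given in electronic energy at B3LYP-D3(BJ)/def2-SVP in the gas phase, unless something else is named, and a barrier is counted from the minimum at the reactant end of the path. Also, by bond order is meant the Wiberg bond order in the IAO basis, by charge the IAO charge.

The thing to watch on the way up is the pair of distances at the two ends of the ring, from sulfur to the allylic methylene and between the two terminal methylenes. The calculation gives a point on the climb where at 26% of the stretch of the path in which the bonds change the electronic energy at B3LYP-D3(BJ)/def2-SVP in the gas phase is 16.8 kcal/mol above the minimum at the reactant end of the path, with C1-C6 at 2.60 Å (bond order 0.08), S2-C3 at 2.13 Å (0.76).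

How high is the top? The calculation gives a barrier of 25.6 kcal/mol in electronic energy above the minimum at the reactant end of the path at B3LYP-D3(BJ)/def2-SVP in the gas phase. On the same geometries it also gives a barrier of 33.3 kcal/mol in electronic energy above the minimum at the reactant end of the path at ωB97M-V/def2-TZVP//B3LYP-D3(BJ)/def2-SVP in the gas phase. On the height, the blind forecast of 31.0 kcal/mol for the barrier in electronic energy above the minimum at the reactant end of the path at B3LYP-D3(BJ)/def2-SVP in the gas phase came out 5.4 kcal/mol too high.

Where along the bond changes does that top sit? According to the calculation, the transition state comes at 57% of the stretch of the path in which the bonds change. On the position, the blind forecast that the transition state would be early does not hold: judged by how far the bond changes have come, the transition state is central.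

Beyond the top, look at the same two distances again, now close to the thioaldehyde end. There the calculation finds that at 97% of the stretch of the path in which the bonds change the electronic energy at B3LYP-D3(BJ)/def2-SVP in the gas phase is 10.0 kcal/mol above the minimum at the reactant end of the path, with C1-C6 at 1.62 Å (bond order 0.91), S2-C3 at 2.80 Å (0.05).

Two questions on timing remain. For each of the two bonds the calculation marks a midpoint: S2-C3 is half changed at 49% of the stretch of the path in which the bonds change, and C1-C6 is half changed at 62% of that stretch. On the sequence, the blind forecast that S2-C3 would change before C1-C6 along the path stays open: the calculation does not settle it. On the number of stages, the forecast that the path would run in one stage holds: along the path the bonds change in one stage.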